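`N#Cc1cnc[c:1]([N:8]=[N+:9]=[N-:5])[n:3]1`

The bond to be made is N3-N5, and the drawing breaks none: `N#Cc1cnc[c:1]([N:8]=[N+:9]=[N-:5])[n:3]1>>N#Cc1cnc[c:1]2[n:8][n:9][n:5][n:3]12`. The step drawn here, read from left to right, is an azide-tetrazole ring closure.

The molecule on the left has a six-membered ring with two nitrogen atoms in it. Going round that ring from N3, one meets a carbon with the cyano group, a carbon with a hydrogen, the second ring nitrogen, another carbon with a hydrogen, and C1. C1 carries the azide chain: N8 is bound to C1, N9 stands in the middle with a formal positive charge, and N5 stands at its end with a formal negative charge. N5 is bonded to N9 alone, and N3 and N5 share no bond.

The molecule on the right has a five-membered ring fused to the six-membered one. That new ring holds C1, N8, N9, N5 and N3. N8 stays on C1, N9 stays between N8 and N5, and the formal charges are gone. The cyano group stands alike on both sides. Both sides hold the same atoms, so the step adds and removes nothing.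

For the path, the level is B3LYP-D3(BJ)/def2-SVP in the gas phase, the energies are given in electronic energy and a barrier is counted from the minimum at the reactant end of the path, unless something else is named. For the bonds, the bond orders are of Wiberg's kind, in the IAO basis and the charges are IAO charges. The path has a single stage. Look at N3-N5 along it: the point at 24% of the stretch of the path in which the bonds change has an electronic energy at B3LYP-D3(BJ)/def2-SVP in the gas phase of 20.4 kcal/mol above the minimum at the reactant end of the path, with 2.20 Å for N3-N5 (bond order 0.22).

Where does the transition state of the N3-N5 closure lie? The transition state lies at 53% of the stretch of the path in which the bonds change.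

How far has N3-N5 come at that place? Early or late is judged here by the bond order: the forming bond has come 41% of its way at the transition state (early under 40%, late over 60%), which makes it central; the place on the way, in per cent of the stretch, is a second measure.

Look again at N3-N5: the point at 53% of the stretch of the path in which the bonds change has an electronic energy at B3LYP-D3(BJ)/def2-SVP in the gas phase of 23.8 kcal/mol above the minimum at the reactant end of the path, with 1.90 Å for N3-N5 (bond order 0.52). The point at 53% of that stretch is not the path's end: its energy stands 17.2 kcal/mol above the minimum at the product end of the path. The step has a reaction energy that comes to 6.6 kcal/mol in electronic energy between the minima at the two ends of the path at B3LYP-D3(BJ)/def2-SVP in the gas phase.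

Where on the stretch does N3-N5 reach half of its change? N3-N5 reaches half of its change at 61% of the stretch of the path in which the bonds change.

What height does the path reach at the transition state, counted as a barrier? The calculation arrives at a barrier of 23.8 kcal/mol in electronic energy above the minimum at the reactant end of the path at B3LYP-D3(BJ)/def2-SVP in the gas phase. Beside it stands a barrier of 22.8 kcal/mol in electronic energy above the minimum at the reactant end of the path at ωB97M-V/def2-TZVP//B3LYP-D3(BJ)/def2-SVP in the gas phase.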